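What bonds must be made and broken in `C/[C:5](=[CH:3]/[C:7](C1OCCO1)=[O:9])[O:2][CH:8]=O>>C[C:5](/[CH:3]=[C:7](/C1OCCO1)[O:9][CH:8]=O)=[O:2]`, and what does the calculation give for the barrier of this step? O9-C8 has to be made and O2-C8 has to be broken. As drawn, from left to right, this step is a 1,5-shift of an acyl group between the two oxygens of an enol ester of a 1,3-dicarbonyl compound.

In the reactant, O2, C5, C3, C7 and O9 form an unbranched chain of five atoms, and the formyl carbon C8 stands on O2 at one end of it. C8 bears a hydrogen and a doubly bonded oxygen, and it keeps both in this step. C5 carries a methyl group, O2 and a double bond to C3. C3 carries one hydrogen and links C5 to C7. C7 is a ketone carbon, doubly bonded to O9, and it also carries a saturated five-membered ring with two oxygens, attached through the ring carbon that lies between those oxygens. Across the double bond between C5 and C3, O2 and C7 stand cis as drawn. O9 is bonded to C7 alone. The methyl group and the five-membered ring hold no bond that changes.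

In the product, O9-C8 is the new bond, and the formyl group stands on O9. C5-O2 rises to a double bond, which makes C5 the carbon of a methyl ketone, and C3-C5 drops to a single bond. C7-C3 rises to a double bond and O9-C7 drops to a single bond. C7 now bears the ester oxygen O9 and the five-membered ring, and O9 and C5 stand cis across the new double bond.

Both barriers are electronic energies in the gas phase, counted from the reactant at its lowest located minimum, on geometries from B3LYP-D3(BJ)/def2-SVP. This step's barrier is 14.5 kcal/mol at M06-2X/def2-TZVP and 12.6 kcal/mol at ωB97M-V/def2-TZVP: it moves by -1.9 kcal/mol. The 160 steps of its class computed alike show -2.1 kcal/mol in the median for that change, eight of ten between -2.6 kcal/mol and -1.7 kcal/mol: this step lies inside that span. The barrier at M06-2X/def2-TZVP with the class's median added came within 0.5 kcal/mol of the barrier at ωB97M-V/def2-TZVP in eight of ten or more of these steps: allow for as much on a next step of the class. For this step the sum is 12.4 kcal/mol and the barrier at ωB97M-V/def2-TZVP 12.6 kcal/mol: 0.2 kcal/mol apart, within the allowance.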